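Study note, read off the drawing: in `CC[C@H:6]([CH:7]=[CH2:1])[N+:4](C)(C)[O-:3]>>CC/[CH:6]=[CH:7]/[CH2:1][O:3][N:4](C)C` the left side has an ethyl group and a vinyl group on C6, the positively charged N4 on that same carbon, and the negatively charged O3 on N4. As drawn, from left to right, this step is a [2,3]-Meisenheimer rearrangement of an allylic amine oxide. The reactant is a tertiary amine oxide with two methyl groups on N4, and C6 is its one stereocentre. The vinyl group is C7 with the terminal methylene C1. The product is an uncharged hydroxylamine ether, with a pentenyl chain on O3 through its methylene end C1. C1-O3 is the new bond, and C6-N4 breaks. The double bond moves along the chain: C1-C7 drops to a single bond and C7-C6 rises to a double bond. That new double bond is drawn trans, with the ethyl group on C6 and the methylene C1 on C7 on opposite sides. C6 is no stereocentre in the product, and both formal charges are gone. Energies, geometries and harmonic frequencies alike come from B3LYP-D3(BJ)/def2-SVP, gas phase; each reaction energy is the difference between the reactant and the product, each at its lowest located minimum: what the product side has, less what the reactant side has; the class is one in which one molecule becomes another; each species counts as an ideal gas at 1 atm, 298.15 K; what is called the entropy term is minus the temperature times the change of entropy: plus where entropy is lost, minus where it is gained. This step's reaction energy: -16.5 kcal/mol in electronic energy, -18.6 kcal/mol in free energy; the correction is -2.1 kcal/mol. The entropy term, taken alone, is -2.0 kcal/mol: the number of molecules does not change, so translation stays and most of rotation too; beside the entropy term stands -0.1 kcal/mol of zero-point energy and thermal enthalpy. Class aside, over 17,607 computed steps in which one molecule becomes another, none larger than 26 non-hydrogen atoms, the corrections have +0.1 kcal/mol as their median, and four in five of them lie from -1.6 kcal/mol to +3.1 kcal/mol; a step of an unknown class can go by the rule by the count of molecules: its electronic reaction energy alone, with a margin of 3.0 kcal/mol. In this one class 91 steps are counted: median correction -1.8 kcal/mol, four fifths of them between -2.5 kcal/mol and -1.0 kcal/mol; this step lies inside that range. To estimate the reaction energy in free energy of a further step of this class, take 1.8 kcal/mol off its electronic reaction energy and allow a margin of 0.8 kcal/mol, the greatest distance from the median inside that range; at least four in five of the counted steps lie within it; both margins are on the correction between the two kinds of energy, neither on the level's own error. This step by the count of molecules: -16.5 kcal/mol unchanged, against -18.6 kcal/mol from the calculation, a gap of 2.1 kcal/mol, inside the count's margin of 3.0 kcal/mol. With the class's median instead, -16.5 kcal/mol less 1.8 kcal/mol makes -18.3 kcal/mol, 0.3 kcal/mol away from the computed -18.6 kcal/mol, inside the class's margin of 0.8 kcal/mol; the nearer estimate is the class's.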